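What did the forecaster have before it, and what was withheld? It had the drawn structures, the list of bonds that change, the method and the medium. It had no energy, no distance and no bond order from the calculation.

The structures are these. The reactant `N[c:7]1[n:5][c:3](N)[nH:9][c:4]1N` is a five-membered ring with two nitrogens, N5 and N9, and three carbons, C3, C4 and C7, each carbon bearing an amino group. The product `[H]/[N:9]=[C:4](\N)[C@:7]1(N)[N:5]=[C:3]1N` holds a three-membered ring of C7, N5 and C3. Between the two pictures C3-C7 forms and N9-C3 breaks. N9 stays on C4, outside the small ring, and keeps its hydrogen. The reacting atoms C3, C7, C4 and N9 make up a ring of four atoms at the saddle point.

What did the forecaster make of this? The forecaster reasoned that the reactant ring is stabilised by delocalisation and that the three amino groups reinforce it. It reasoned that breaking N9-C3 would destroy this delocalisation. The forecaster thought the product would pay for its small ring, and it thought the amino groups would repay only part of that. The product was therefore expected to lie well above the reactant. From this the forecaster inferred that the transition state should be late. N9-C3 should then be largely broken and beyond bonding distance, while C3-C7 should be substantially formed yet still longer than in the product. The barrier was expected to be very high, since the forecaster pictured a ring bond breaking with scant compensation from the new bond at the saddle point.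

What has to be known about the geometry to test this? The two distances. The calculation gives lengths of 1.90 Å for C3-C7 and 2.21 Å for N9-C3 at the transition state.

A distance alone does not say how much of a bond is there, and for that a definition is needed: the charges are IAO charges and the bond orders are of Wiberg's kind, in the IAO basis, at B3LYP-D3(BJ)/def2-SVP on the data set's geometries. The calculation then finds a C3-C7 bond order of 0.37 at the transition state and an N9-C3 bond order of 0.24. How far has each bond come between the reactant picture and the product picture? On that count C3-C7 stands at 36% of its change in bond order at the transition state, and N9-C3 stands at 81% of its change in bond order. Set side by side, at the transition state, N9-C3 is further along than C3-C7. For the pair as a whole, the two forming and breaking bonds have made 58% of their change in bond order on average at the transition state. The neighbouring bonds of the four-atom ring show a C4-C7 bond order of 1.23 and an N9-C4 bond order of 1.48.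

Now the energies, and with them the question of what they are counted from and whose they are. As a convention, barriers are counted from the reactant as the data set optimised it on its own; unless something else is named they are given in electronic energy, in the gas phase, at B3LYP-D3/TZVP. The energies are the RGD1 data set's own, at B3LYP-D3/TZVP; the set assigned the saddle point to this reaction with a trained classifier and reports no path followed from it at a DFT level; bond orders and charges are ours, at B3LYP-D3(BJ)/def2-SVP on the data set's geometries.

How high is the saddle point? The calculation gives a barrier of 72.3 kcal/mol in electronic energy at B3LYP-D3/TZVP in the gas phase (above the reactant as the data set optimised it on its own). Where does the product stand? The calculation gives a reaction energy of 31.3 kcal/mol in electronic energy at B3LYP-D3/TZVP in the gas phase (between the molecules of the two sides, each as the data set optimised it on its own). And the way back? For that direction the calculation gives a reverse barrier of 41.0 kcal/mol in electronic energy at B3LYP-D3/TZVP in the gas phase (above the product as the data set optimised it on its own).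

What remains is to go through the guesses one at a time. On the height: the blind forecast of 68.0 kcal/mol for the barrier in electronic energy at B3LYP-D3/TZVP in the gas phase (above the reactant as the data set optimised it on its own) came out 4.3 kcal/mol too low. On the forming bond: the blind forecast of 1.80 Å for C3-C7 at the transition state came out 0.10 Å too short, which counts as a hit. On the breaking bond: the forecast of 2.05 Å for N9-C3 came out 0.16 Å too short. On the look of the saddle point: the blind forecast that the transition state would be late does not hold: this is a central transition state.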